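How high is the barrier of this step, if one and the same saddle point can be quoted as several different numbers?

Look first at what sits on the reacting atoms in the drawing: `CCC[C:7]1=[CH:3][CH:6]=[CH:1][C:4](C)(C)[S:9]1>>CCC[C:7](/[CH:3]=[CH:6]\[CH:1]=[C:4](C)C)=[S:9]`. The ring of the reactant has six atoms: one sulfur and five carbons. C4 is saturated, carries two methyl groups and is bonded to S9. C7, the other ring neighbour of S9, carries the propyl group. C3, C6 and C1 each carry one hydrogen, and the ring has double bonds at C7-C3 and C1-C6.

The step drawn here, read from left to right, is a six-electron ring opening of a 2H-thiopyran, in which the bond from sulfur to the saturated ring carbon breaks, to an open-chain thiocarbonyl compound with a cis middle double bond.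

Reading the two sides against each other, S9-C4 breaks. S9-C7, C4-C1 and C6-C3 each rise to a double bond, while C1-C6 and C3-C7 each drop to a single bond.

Before any calculation, what could the structures suggest? The forecaster reasoned that the two methyl groups on C4 would stabilise that carbon as its bond to sulfur lengthens. It assumed that the barrier should benefit from this help and from an allowed pericyclic path. The forecaster argued as well that the thiocarbonyl pi bond would be weak beside the carbon-carbon pi bond and the carbon-sulfur sigma bond given up. It reasoned that the cis middle double bond should bend the chain and bring sulfur close to a methyl group on C4. It concluded that the open chain should lie above the ring.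

Your question has an honest answer only once we say which barrier we mean. To put a height on the step, here the level is ωB97M-V/def2-TZVP//B3LYP-D3(BJ)/def2-SVP in the gas phase, energies are told in electronic energy and a barrier is measured from the reactant at its lowest located minimum, save where something else is named. In that convention the calculation gives a 32.5 kcal/mol barrier in electronic energy above the reactant at its lowest located minimum at ωB97M-V/def2-TZVP//B3LYP-D3(BJ)/def2-SVP in the gas phase. The blind forecast of 27.0 kcal/mol for the barrier in electronic energy above the reactant at its lowest located minimum at ωB97M-V/def2-TZVP//B3LYP-D3(BJ)/def2-SVP in the gas phase was 5.5 kcal/mol too low.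

Now keep the saddle point and change the kind of energy, one term at a time. With zero-point energy the step has a 31.1 kcal/mol barrier in electronic energy with zero-point energy above the reactant at its lowest located minimum at ωB97M-V/def2-TZVP//B3LYP-D3(BJ)/def2-SVP in the gas phase. Enthalpy comes next, with a 31.2 kcal/mol barrier in enthalpy above the reactant at its lowest located minimum at ωB97M-V/def2-TZVP//B3LYP-D3(BJ)/def2-SVP in the gas phase. Free energy brings a 30.7 kcal/mol barrier in free energy (harmonic, 1 atm) above the reactant at its lowest located minimum at ωB97M-V/def2-TZVP//B3LYP-D3(BJ)/def2-SVP in the gas phase. The treatment of low modes brings a 30.8 kcal/mol barrier in free energy (low modes after Grimme, 1 atm) above the reactant at its lowest located minimum at ωB97M-V/def2-TZVP//B3LYP-D3(BJ)/def2-SVP in the gas phase.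

The standard state names the reference concentration at which a dissolved species has its free energy counted, a fixed amount of substance per volume in place of a fixed gas pressure. On that reference the step has a 30.7 kcal/mol barrier in free energy (harmonic, 1 M) above the reactant at its lowest located minimum at ωB97M-V/def2-TZVP//B3LYP-D3(BJ)/def2-SVP in the gas phase, and also a 30.8 kcal/mol barrier in free energy (low modes after Grimme, 1 M) above the reactant at its lowest located minimum at ωB97M-V/def2-TZVP//B3LYP-D3(BJ)/def2-SVP in the gas phase.

Next, keep the structures and change the method that prices them. Keeping the structures of the saddle point and of the minima on both sides as B3LYP-D3(BJ)/def2-SVP gave them, the barrier in electronic energy above the reactant at its lowest located minimum in the gas phase is 24.7 kcal/mol at B3LYP-D3(BJ)/def2-SVP, 24.0 kcal/mol at B3LYP-D3(BJ)/6-31G(d), 28.9 kcal/mol at PBE0-D3(BJ)/def2-SVP, 29.4 kcal/mol at PBE0-D3(BJ)/def2-TZVP and 32.5 kcal/mol at ωB97M-V/def2-TZVP. Set beside the level that gave the structures, in electronic energy in the gas phase, the change from B3LYP-D3(BJ)/def2-SVP to B3LYP-D3(BJ)/6-31G(d)//B3LYP-D3(BJ)/def2-SVP moves the barrier, counted from the reactant at its lowest located minimum, by 0.7 kcal/mol: the two values count as about the same. In electronic energy in the gas phase, the change from B3LYP-D3(BJ)/def2-SVP to PBE0-D3(BJ)/def2-SVP//B3LYP-D3(BJ)/def2-SVP raises the barrier, counted from the reactant at its lowest located minimum, by 4.2 kcal/mol. Likewise, in electronic energy in the gas phase, the change from B3LYP-D3(BJ)/def2-SVP to PBE0-D3(BJ)/def2-TZVP//B3LYP-D3(BJ)/def2-SVP raises the barrier, counted from the reactant at its lowest located minimum, by 4.7 kcal/mol.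

That leaves the place where the step leads. The step has a reaction energy that comes to 20.0 kcal/mol in electronic energy between the reactant and the product, each at its lowest located minimum at ωB97M-V/def2-TZVP//B3LYP-D3(BJ)/def2-SVP in the gas phase. The blind forecast of 9.0 kcal/mol for the reaction energy in electronic energy between the reactant and the product, each at its lowest located minimum at ωB97M-V/def2-TZVP//B3LYP-D3(BJ)/def2-SVP in the gas phase was 11.0 kcal/mol too low. The path has a reaction energy that comes to 23.2 kcal/mol in electronic energy between the minima at the two ends of the path at ωB97M-V/def2-TZVP//B3LYP-D3(BJ)/def2-SVP in the gas phase. The path also has a reaction energy that comes to 17.5 kcal/mol in electronic energy between the minima at the two ends of the path at B3LYP-D3(BJ)/def2-SVP in the gas phase.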